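`N/[CH:4]=[C:2](/O)C[C:1](=O)[NH2:3]`

The bonds to be made and broken all run among C1, C2, N3 and C4 in `N/[CH:4]=[C:2](/O)C[C:1](=O)[NH2:3]>>N[CH:4]([C@:2]1(O)C[C:1]1=O)[NH2:3]`. A class here gathers steps in which the same bonds change; in this step a carbon-carbon bond forms, a carbon-nitrogen bond forms, a carbon-nitrogen bond breaks and a carbon-carbon double bond becomes a single bond; its fellow members are steps that start from one molecule, from two public data sets, recomputed here. For the class it counts which bonds change and which of them share an atom, nothing else in the molecule; no member has more than 10 non-hydrogen atoms.

The reactant is an open chain of four carbons: C4, C2, a methylene carbon and C1. C4 carries one hydrogen and an amino group, and a double bond joins it to C2. C2 carries a hydroxyl group, and the methylene carbon links it to C1. C1 is an amide carbon, bearing the carbonyl oxygen and N3, a nitrogen with two hydrogens. C1-N3 breaks, which takes the amide nitrogen off C1, and N3-C4 forms, which puts that nitrogen on C4. C1-C2 forms, and C2-C4 drops to a single bond. At the saddle point the reacting atoms C1, C2, C4 and N3 form a ring of four atoms.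

New in the product is a three-membered ring of C1, C2 and the methylene carbon, with C1 as its ketone carbon. C2 now bears the hydroxyl group and C4 outside the ring, and it carries no hydrogen. C4 bears two amino groups and one hydrogen. C2 is a stereocentre, drawn with one set configuration.

Counted from the minimum at the reactant end of the path: electronic energies, gas phase, geometries from B3LYP-D3(BJ)/def2-SVP throughout. From B3LYP-D3(BJ)/def2-SVP to ωB97M-V/def2-TZVP this step's barrier goes from 80.3 kcal/mol to 81.1 kcal/mol: by +0.8 kcal/mol. Its class, 182 steps computed alike, has a median of -1.7 kcal/mol for that change, with eight of ten from -3.8 kcal/mol to +2.4 kcal/mol: this step lies inside that span. The class moves by -1.7 kcal/mol in the median, by less than its allowance; on a single step the median may help or not; the barrier at ωB97M-V/def2-TZVP of a next step computed alike is estimated by its barrier at B3LYP-D3(BJ)/def2-SVP with the class's median added, give or take 4.1 kcal/mol: it held in eight of ten or more of these steps. Taken as it is, this step's barrier at B3LYP-D3(BJ)/def2-SVP misses the one at ωB97M-V/def2-TZVP by 0.8 kcal/mol; the class's median added gives a sum of 78.6 kcal/mol, 2.5 kcal/mol away: within the allowance; on this step the median added makes the miss larger, not smaller. This step is itself among the 182 steps counted.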